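In `C[C@H:7]1[C:3](c2cccc(C#N)c2)=[CH:8][CH2:4][S:9]1(=O)=O>>C/[CH:7]=[C:3](/c1cccc(C#N)c1)[CH:8]=[CH2:4].O=[S:9]=O` two bonds have to break, C7-S9 and C4-S9, and the drawing has no bond forming between atoms that were apart. For my own later reference, the reactant is a five-membered ring of S9, C7, C3, C8 and C4, with S9 a sulfone sulfur carrying two oxo oxygens. The one carbon-carbon double bond in the ring is C3-C8. C7 is a stereocentre, a ring carbon bonded to S9 and C3 that bears a methyl group and a hydrogen. Its neighbour C3 bears a phenyl ring with a cyano group meta to the point of attachment. C8 bears one hydrogen, and C4 is a methylene carbon bonded to S9. As S9 comes away from both ring carbons, C3-C8 drops to a single bond, while C7-C3 and C8-C4 each rise to a double bond. S9 departs with its two oxygens as free sulfur dioxide. The organic product is an open-chain conjugated diene running through C7, C3, C8 and C4. C7 now bears its methyl group and hydrogen as a double-bond carbon, with the methyl group drawn opposite the aryl ring across C7-C3, and C4 is a terminal methylene.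

The numbers of 36 reactions of our own computing, each, as drawn, a cheletropic loss of sulfur dioxide from a 3-sulfolene to a diene, stand together on a card (a summary in numbers, counted over reactions of one class) of this reaction's class; all of them start from a 2-methyl-3-sulfolene with a group at position 3, or a 2-phenyl-3-sulfolene with a group at position 3 or 4; for each the path counted is the one that forms the new stereogenic double bond in the (E) form. A barrier counts from the minimum at the reactant end of the path; all energies are electronic, at ωB97M-V/def2-TZVP//B3LYP-D3(BJ)/def2-SVP in the gas phase. The card's median barrier is 36.9 kcal/mol, and eight of ten of its barriers lie between 29.6 kcal/mol and 38.4 kcal/mol. How far the median of the others carries as an estimate, the members show: left out in turn and given it, they are missed by 2.7 kcal/mol on the mean; for 53% of them it lies within two kcal/mol. Estimated from the other members alone, this reaction's barrier is 36.9 kcal/mol. Calculated, this reaction's barrier is 36.9 kcal/mol. The range of eight in ten of the card's barriers has this one inside it. Estimate and calculation agree to the tenth, where the card's mean error is 2.7 kcal/mol. Of the two breaking bonds the card counts, in each reaction, the shorter and the longer; at the saddle point, eight of ten of the card's reactions show the shorter breaking bond (C7-S9 here) at 2.13 Å to 2.29 Å; estimate 2.22 Å, calculation 2.24 Å; eight of ten of the card's reactions show the longer breaking bond (C4-S9 here) at 2.41 Å to 2.49 Å; estimate 2.46 Å, calculation 2.43 Å.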